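The bonds to be made and broken are read from the labelled reaction `C[Si](C)(C)O[C:7](=[CH2:6])[CH2:8][S@@:4](C)=[O:3]>>C[Si](C)(C)O[C:7]([CH2:6][O:3][S:4]C)=[CH2:8]`: C6-O3 forms and C8-S4 breaks. The step drawn here, read from left to right, is a [2,3]-sigmatropic rearrangement of an allylic sulfoxide or selenoxide (the Mislow-Evans type). The reactant is one neutral molecule, drawn without formal charges. Its central carbon, C7, carries three groups: a trimethylsilyloxy group through its ether oxygen, the terminal methylene C6 through a double bond, and the methylene C8 through a single bond. C8 is joined to S4, which bears a methyl group and the oxygen O3, drawn with a double bond to sulfur. S4 is the one stereocentre of the reactant, and its configuration is specified in the drawing. Reading along the skeleton gives the chain O3, S4, C8, C7, C6, with the two atoms that have to meet, O3 and C6, at its ends. The silicon, its three methyl groups, the ether oxygen and the methyl group on sulfur stand outside the bond changes as drawn. In the step, C6-O3 forms, joining the terminal carbon to the oxygen on sulfur. C8-S4 breaks, parting sulfur from the carbon that held it. C6-C7 and O3-S4 drop to single bonds, and C7-C8 rises to a double bond. The product, `[CH2:8]=[C:7]([CH2:6][O:3][S:4]C)O[Si](C)(C)C`, is an isomer of the reactant: new in it are the connection from C6 through O3 to S4 and a terminal methylene at C8, while C7 keeps the trimethylsilyloxy group and S4 now bears O3 and the methyl group alone. On geometries from B3LYP-D3(BJ)/def2-SVP throughout: electronic energies in the gas phase, with barriers from the reactant at its lowest located minimum. 19.0 kcal/mol at B3LYP/def2-SVP, 18.6 kcal/mol at B3LYP-D3(BJ)/def2-SVP: this step's barrier moves by -0.4 kcal/mol between the two. Over 63 steps of the class, computed alike, that change has a median of -0.8 kcal/mol; its middle eight tenths run from -1.4 kcal/mol to 0.0 kcal/mol: this step lies inside that span. In eight of ten or more of these steps the class's median, added to the barrier at B3LYP/def2-SVP, gave the barrier at B3LYP-D3(BJ)/def2-SVP to within 0.8 kcal/mol: on a next step of the class computed alike allow for that much. For this step the sum is 18.2 kcal/mol and the barrier at B3LYP-D3(BJ)/def2-SVP 18.6 kcal/mol: 0.4 kcal/mol apart, within the allowance; with nothing added the two barriers lie 0.4 kcal/mol apart; this step is one of the 63 steps counted. With the geometries unchanged, a better level, ωB97M-V/def2-TZVP, gives this step a barrier of 31.9 kcal/mol.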